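What could the forecaster see, and what not? It had the structures, the bonds that change, the level and the medium, and it had no number of the calculation. The drawing comes down to this: `[C:4](=O)([O-:2])n1ccc2nc(CCCC)n(Cc3ccc(cc3)-c3c(-c4nnn[nH]4)cccc3)c2c1=O.c1cc([CH2:9][Br:8])ccc1F>>O=c1c2n(Cc3ccc(-c4ccccc4-c4[nH]nnn4)cc3)c(nc2ccn1[C:4]([O:2][CH2:9]c1ccc(F)cc1)=O)CCCC.[Br-:8]`. The drawing shows a halide displacement at carbon by a carboxylate. Read off the structures, the carboxylate group stands on a ring nitrogen of the substrate, and O2 bears the formal negative charge. C9 is the methylene carbon of the fluorobenzyl bromide. O2-C9 forms and C9-Br8 breaks, and bromide appears as the ion. Nothing in the drawing tells how high the barrier is or how long these two bonds are at the transition state.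

The forecaster reasoned that the carboxylate would be a weak nucleophile for an anion. It expected the ring on the nitrogen to draw density away from the oxygens, and that should raise the barrier somewhat. The forecaster thought that the large molecule would also disperse the charge. The forecaster argued that the benzylic carbon would be a good substrate, because the ring should overlap with the orbital developing at C9. Bromide should be a good leaving group. The forecaster assumed that the free energy barrier would stay close to the electronic one, because the entropy change should be small. For the geometry, it expected a slightly early transition state. The forecaster expected the carbon-bromine bond to be stretched there and the oxygen-carbon bond to be long.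

Whose numbers can test all this? A neural network potential named OrbMol v2 gave both geometries and energies. For the energies, barriers start from the partners' complex, as gas-phase free energy (298 K, 1 atm, low modes treated after Grimme), except where stated. How high, then, is the climb? The calculation arrives at a barrier of 20.1 kcal/mol. The blind forecast of 15.0 kcal/mol for the barrier proved 5.1 kcal/mol too low. The barrier is that of one initial conformer.

What has to be known next is the state of the bonds at the transition state. GFN2-xTB provided charges and Wiberg bond orders. For the forming and the breaking bond, the transition state shows a bond order of 0.37 for O2-C9 in the transition structure and a bond order of 0.41 for C9-Br8. The bond inside the carboxylate group comes in at a bond order of 1.34 for C4-O2. Which way has charge moved between the partners? The substrate has given up charge at the transition state, and the fluorobenzyl bromide has taken up charge at the transition state.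

That leaves the lengths. How long is the breaking bond? The computation finds C9-Br8 measuring 1.98 Å at the path's start, against C9-Br8 measuring 2.59 Å in the transition structure. The forecast of 2.35 Å for C9-Br8 was 0.24 Å too short. And the forming bond? The optimised structures give O2-C9 at 1.45 Å in the path's last minimum, against O2-C9 measuring 1.93 Å in the transition structure. The guess of 2.02 Å for O2-C9 came out 0.09 Å too long. The potential was trained to match ωB97M-V in def2-TZVPD.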